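As drawn, the acetyl member joins a three-atom unit around nitrogen to an alkene: `C/[N+:7]([CH2-:4])=[CH:1]/[C:3](C)=O.COC[CH:2]=[CH2:9]>>COC[C@@H:2]1[CH2:4][N:7](C)[C@H:1]([C:3](C)=O)[CH2:9]1`. In `C/[N+:7]([CH2-:4])=[CH:1]/[C:3](C)=O`, the three atoms C1, N7 and C4 form the dipole, with N7 as its middle atom. N7 bears a methyl group, C4 is a methylene end, and C1 carries the acetyl group through C3. The alkene `[CH2:9]=[CH:2]COC` has a methoxymethyl group on C2, and C9 is its terminal carbon. C1-C9 forms and C4-C2 forms in the same step. The product `COC[C@H:2]1[CH2:9][C@@H:1]([C:3](C)=O)[N:7](C)[CH2:4]1` holds a five-membered ring. In the other member, `[CH2-:4]/[N+:7](C)=[CH:1]\C`, a methyl group replaces the acetyl group on C1. The alkene is the same in both members. The group that varies therefore sits directly on an atom that gains a bond.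

From the structures alone, the forecaster reasoned that the decisive pairing would be the filled orbital of the dipole with the empty orbital of the alkene. A methyl group on C1 was expected to act as a mild donor and to leave the dipole high in energy. An acetyl group should pull electron density into its carbonyl and weaken that pairing. The forecaster argued that conjugation with the acetyl group would also be partly given up on the way to the ring. The forecaster concluded that the methyl member would have the lower barrier and also put a figure on the gap.

What follows is electronic energy at ωB97M-V/def2-TZVP on geometries from B3LYP-D3(BJ)/def2-SVP in the gas phase, with each barrier counted from the separated molecules, wherever nothing else is named. On the direction of the effect, the blind forecast that the methyl member would have the lower barrier holds: the barrier in electronic energy above the separated molecules at ωB97M-V/def2-TZVP//B3LYP-D3(BJ)/def2-SVP in the gas phase for the acetyl member, 3.9 kcal/mol, is higher than that for the methyl member, -0.1 kcal/mol. The blind forecast of 3.0 kcal/mol for the gap by which the methyl member would lie below the other, both barriers taken in electronic energy above the separated molecules at ωB97M-V/def2-TZVP//B3LYP-D3(BJ)/def2-SVP in the gas phase, came out 1.0 kcal/mol too small, which counts as a hit. For the exchange of groups, the barrier in electronic energy above the separated molecules at ωB97M-V/def2-TZVP//B3LYP-D3(BJ)/def2-SVP in the gas phase of the acetyl member lies 4.0 kcal/mol above that of the methyl member.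

The transition states come next, beginning with the new bond at the atom that bears the varied group. C1-C9 at the transition state of the methyl member, 2.49 Å, and that bond at the transition state of the acetyl member, 2.49 Å, are about the same. The other new bond stands at the methylene end of the dipole. C4-C2 at the transition state of the acetyl member, 2.23 Å, is shorter than that bond at the transition state of the methyl member, 2.49 Å. Within the acetyl member, C1-C9 at the transition state of the acetyl member, 2.49 Å, is longer than C4-C2, 2.23 Å.

Lengths are one measure of these bonds, and bond orders are another; bond orders are Wiberg bond orders in the IAO basis, at B3LYP-D3(BJ)/def2-SVP. The mean share of their change in bond order that the two forming bonds have made at the transition state of the methyl member, 23%, is smaller than that at the transition state of the acetyl member, 29%. C1-C9 and C4-C2 are about equally far along at the transition state of the methyl member. Across the pair of bonds in each member, the synchronicity at the transition state of the acetyl member, 0.82, is smaller than that at the transition state of the methyl member, 0.99. On the position along the path, the transition state is early in both members. At the end of the step, the reaction energy in electronic energy between the separate, relaxed molecules of the two sides at ωB97M-V/def2-TZVP//B3LYP-D3(BJ)/def2-SVP in the gas phase for the methyl member, -73.3 kcal/mol, is lower than that for the acetyl member, -57.7 kcal/mol.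

Does the C4-C2 distance at the transition state go along with the barrier here?

In this pair the lower barrier in electronic energy above the separated molecules at ωB97M-V/def2-TZVP//B3LYP-D3(BJ)/def2-SVP in the gas phase goes with the longer C4-C2 distance at the transition state.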